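What could the forecaster see here, and what could it not? It saw the structures, the bonds that change, the level and the medium, and it saw no number of the calculation. You now get the same drawing: `CC[N+:2](=[CH2:8])[O-:6].C[C:7]#[C:5]c1ncco1>>CC[N:2]1[CH2:8][C:5](c2ncco2)=[C:7](C)[O:6]1`.

The step drawn here, read from left to right, is a 1,3-dipolar cycloaddition of a nitrone to an alkyne.

Partner A is `[CH2:8]=[N+:2]([O-:6])CC`, which bears N2, O6 and C8, and partner B is `C[C:7]#[C:5]c1ncco1`, which bears C5 and C7.

Read the labels with me. In partner A, N2 carries an ethyl group and O6, and it is joined to the methylene carbon C8 by a double bond. In partner B, a triple bond joins C5 and C7; C5 carries the oxazole ring and C7 a methyl group. Which bonds must form? C8-C5 and O6-C7 are the two new bonds, and the product has a ring of five atoms: N2, C8, C5, C7 and O6. In that ring C8-N2 drops to a single bond, and C5-C7 is drawn as a double bond.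

Now think along with the forecaster. The forecaster reasoned, mistakenly, that C8 would be the nucleophilic end of partner A and that O6 would be a weaker nucleophile; in a nitrone the nucleophilic end is the oxygen. It reasoned that the oxazole ring would polarise the triple bond and, again mistakenly, that this would make C5 the more electrophilic carbon; such an acceptor ring makes the far carbon, C7, the more electrophilic one. The methyl group on C7 was thought to be a weak donor. From this the forecaster concluded that C8-C5 should be appreciably more developed than O6-C7 at the transition state. It pictured the C8-C5 distance as the shorter of the two.

How would the transition state look as a whole? The forecaster pictured both forming bonds as still well beyond their final lengths. It judged that the heavy-atom framework would already be bent substantially toward the ring. It concluded that the transition state would be central.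

And the height of the barrier? The forecaster reasoned that a stiff triple bond would make partner B a poorer reaction partner than a double bond would. It reasoned as well that the oxazole ring would lower the acceptor orbital of partner B and that partner A would be reactive. It judged that these effects would partly offset each other.

Now open the calculation, and take the transition state bond by bond. What do you find for the carbon-carbon bond? The optimised structure has a C8-C5 distance of 2.18 Å at the transition state, and the forecast of 2.12 Å for C8-C5 was 0.06 Å too short, which counts as a hit.

Next comes the carbon-oxygen bond, where the same structure has an O6-C7 distance of 2.12 Å.

The forecast of 2.32 Å for O6-C7 was 0.20 Å too long. The guess that the C8-C5 distance would be the shorter of the two does not hold.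

For comparison, the ring at the other end of the path has a C8-C5 distance of 1.51 Å at the product end of the path and an O6-C7 distance of 1.35 Å.

How far have these bonds come? By bond order is meant the Wiberg bond order in the IAO basis, by charge the IAO charge, at B3LYP-D3(BJ)/def2-SVP. The bond order of C8-C5 at the transition state, 0.33, and that of O6-C7, 0.30, are about the same. The bonds that the partners brought with them show a bond order of 1.42 for C8-N2 at the transition state, a bond order of 2.32 for C5-C7 and a bond order of 1.22 for N2-O6. Now measure the progress of the new bonds: C8-C5 has made 33% of its change in bond order, and O6-C7 has made 28% of its change in bond order. The two forming bonds have made 30% of their change in bond order on average.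

The blind forecast that the transition state would be central does not hold: this is an early transition state.

What about the frontier orbitals of the two partners? The gap from the HOMO of partner A to the LUMO of partner B at B3LYP-D3(BJ)/def2-SVP, 5.1 eV, is smaller than the gap from the HOMO of partner B to the LUMO of partner A at B3LYP-D3(BJ)/def2-SVP, 5.7 eV. And how much charge has moved between them? Partner A has given up 0.07 e of charge at the transition state, and partner B has taken up 0.07 e of charge at the transition state. Along the whole route, the path has a single stage.

Now you need energies. The level is ωB97M-V/def2-TZVP//B3LYP-D3(BJ)/def2-SVP in the gas phase and the energies are given in free energy (harmonic, 1 M), unless something else is named; a barrier is counted from the complex of the two partners. The step as a whole comes with a reaction energy of -42.2 kcal/mol in free energy (harmonic, 1 M) between the minima at the two ends of the path at ωB97M-V/def2-TZVP//B3LYP-D3(BJ)/def2-SVP in the gas phase.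

Does a continuum medium move the barrier? Going from the gas phase to the SMD (solvation model based on density) continuum model of acetonitrile at B3LYP-D3(BJ)/def2-SVP, in electronic energy, moves the barrier, counted from the complex of the two partners, by 0.1 kcal/mol, which counts as about the same. For the other medium, going from the gas phase to the SMD (solvation model based on density) continuum model of toluene at B3LYP-D3(BJ)/def2-SVP, in electronic energy, moves the barrier, counted from the complex of the two partners, by 0.2 kcal/mol, which counts as about the same.

So how high is the climb? On the geometries optimised at B3LYP-D3(BJ)/def2-SVP, the saddle point's and those of the minima on both sides, the barrier in free energy (harmonic, 1 M) above the complex of the two partners in the gas phase comes to 17.4 kcal/mol at B3LYP-D3(BJ)/def2-SVP, 18.1 kcal/mol at B3LYP/6-31G(d), 16.6 kcal/mol at B3LYP-D3(BJ)/6-31G(d), 19.4 kcal/mol at ωB97X-D/def2-SVP and 18.8 kcal/mol at ωB97M-V/def2-TZVP.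

The blind forecast of 21.0 kcal/mol for the barrier in free energy (harmonic, 1 M) above the complex of the two partners at ωB97M-V/def2-TZVP//B3LYP-D3(BJ)/def2-SVP in the gas phase was 2.2 kcal/mol too high.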